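Reading off the drawing: `C(O)c1c(oc(c(CO)c1OC)=O)/[CH:1]=[CH:9]/C(OC)=O.[CH:6]1=[CH:5]C[CH:4]=[CH:2]1>>o1c(c(CO)c(c(c1[C@H:1]1[C@H:4]2[CH:2]=[CH:6][C@H:5](C2)[C@@H:9]1C(=O)OC)CO)OC)=O`. C9 carries the ester group. C1 carries a six-membered ring with one ring oxygen, a ring carbonyl, a methoxy group and two hydroxymethyl groups. In the cyclopentadiene, C4 and C5 each carry one hydrogen and are both joined to the ring methylene; C2 and C6 lie between them, each with one hydrogen.

As drawn, the step is a Diels-Alder reaction. C1-C4 and C9-C5 form. C9-C1 drops to a single bond. C4-C2 and C6-C5 drop to single bonds too. C2-C6 becomes a double bond.

Questions to keep open. C9 and C1 carry different groups: how long is each new bond at the saddle point? Which partner gives electrons? What is the barrier, and where does the step come out? Both geometries and energies were taken from OrbMol v2, which is a neural network potential. The potential imitates ωB97M-V with def2-TZVPD. Geometries and energies both carry a correction from a small network taught on like steps at the potential's target DFT level.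

Now the lengths. C9-C5 at the saddle, 2.16 Å, is shorter than C1-C4, 2.23 Å. In the product, the two new bonds stand at C1-C4 at 1.57 Å at the product end and C9-C5 at 1.57 Å in the path's last minimum.

A note on terms for these notes: GFN2-xTB provided both the charges and the Wiberg bond orders. What do the bonds look like by that measure? The two new bonds carry a C1-C4 bond order of 0.30 at the transition state and a C9-C5 bond order of 0.35. The old alkene bond of the substrate shows a C9-C1 bond order of 1.40. Around the cyclopentadiene ring the values are a C4-C2 bond order of 1.45, a C2-C6 bond order of 1.42 and a C6-C5 bond order of 1.43.

Next, the electrons. The cyclopentadiene has given up electron density at the transition state, and the substrate has taken up electron density at the saddle point.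

On to the energies. For these notes, barriers count from the separated molecules, as gas-phase electronic energy. This step has a barrier of 11.1 kcal/mol. Where does the step come out? The computation shows a -27.9 kcal/mol reaction energy between the isolated, relaxed molecules of the two sides. The path started from one starting conformer.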